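A: Begin with what the forecaster could see. It had the two drawn structures, `C=C(OC/C=C/Br)N(C)C` going to `C=C[C@@H](Br)CC(=O)N(C)C`, the list of bonds that change, the chair shape asked about, and the level and medium. It saw no energy, no length and no bond order from the calculation.

B: Then read the drawing to me before anything else.

A: With labels it is `CN(C)[C:1](=[CH2:4])[O:7][CH2:2]/[CH:6]=[CH:5]/Br>>CN(C)[C:1]([CH2:4][C@H:5](Br)[CH:6]=[CH2:2])=[O:7]`. C1 carries the dimethylamino group, the methylene C4 and the oxygen O7. O7 is joined to the methylene C2, then come C6 and C5, and C5 bears the bromine. C4-C5 forms and O7-C2 breaks. The reacting atoms C4, C1, O7, C2, C6 and C5 make a ring of six atoms at the transition state, in a chair.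

B: And the double bonds?

A: As drawn, C1-O7 rises to a double bond and C4-C1 drops to a single bond. On the other side C2-C6 rises to a double bond and C6-C5 drops to a single bond.

B: What did the forecaster make of the amino group?

A: The forecaster reasoned that it is a strong donor on the carbon that keeps the oxygen. It should stabilise positive character on that fragment as the carbon-oxygen bond stretches, and it should make the new carbonyl very favourable. The forecaster concluded that the barrier would lie under that of an unsubstituted allyl vinyl ether.

B: And the bromine on C5?

A: The forecaster thought that it would pull some density out of the alkene and slightly disfavour bond making there. It also expected the bromine to polarise the alkene in a way that suits the C4 end. The forecaster judged that the net effect on the barrier would be small.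

B: The geometry?

A: The forecaster expected a somewhat dissociative saddle point because of the donor. The breaking bond should be stretched well past a single bond, and the forming bond was expected to be the longer of the two. The forecaster assumed that both changes would stand about midway, so it guessed a central transition state.

B: Now the calculation. How many stages?

A: In the calculation, the path runs in one stage.

B: Take the new carbon-carbon bond.

A: The optimised saddle point has C4-C5 at 2.34 Å at the transition state, against C4-C5 at 1.53 Å at the product end of the path. The blind forecast of 2.35 Å for C4-C5 at the transition state is 0.01 Å longer than the calculated value and counts as a hit.

B: And the bond to oxygen?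

A: It starts with O7-C2 at 1.43 Å at the reactant end of the path and the saddle point shows O7-C2 at 1.84 Å at the transition state. On this length, the forecast of 2.20 Å for O7-C2 is 0.36 Å longer than the calculated value.

B: Lengths alone do not tell me how much bonding has changed. What is your measure?

A: A convention: by bond order is meant the Wiberg bond order in the IAO basis, by charge the IAO charge, at B3LYP-D3(BJ)/def2-SVP. The computed structure carries a C4-C5 bond order of 0.32 at the transition state and an O7-C2 bond order of 0.49. In terms of progress, C4-C5 has covered 32% of the way to its product bond order, and O7-C2 has covered 47% of the way to its product bond order.

B: The average of the two?

A: The two forming and breaking bonds have made 39% of their change in bond order on average. As for where that places the saddle point, the blind forecast that the transition state would be central does not hold: the transition state is early.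

B: Do the charges move along the way?

A: On the oxygen there is a charge of -0.37 e on O7 at the reactant end of the path and then a charge of -0.44 e on O7 at the transition state. The methylene carbon has a charge of -0.42 e on C4 at the reactant end of the path and a charge of -0.37 e on C4 at the transition state.

B: That leaves the energies. State the convention.

A: Here energies are given in electronic energy at M06-2X/def2-TZVP//B3LYP-D3(BJ)/def2-SVP in the gas phase, unless something else is named, and a barrier is counted from the minimum at the reactant end of the path. The step ends with a reaction energy of -32.1 kcal/mol in electronic energy between the minima at the two ends of the path at M06-2X/def2-TZVP//B3LYP-D3(BJ)/def2-SVP in the gas phase.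

B: And the climb?

A: The calculation finds a barrier in electronic energy above the minimum at the reactant end of the path at M06-2X/def2-TZVP//B3LYP-D3(BJ)/def2-SVP in the gas phase that comes to 25.3 kcal/mol. The blind forecast of 23.5 kcal/mol for the barrier in electronic energy above the minimum at the reactant end of the path at M06-2X/def2-TZVP//B3LYP-D3(BJ)/def2-SVP in the gas phase lies 1.8 kcal/mol under the calculated value and counts as a hit.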